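Read from the drawing, `Br[C:6]#[N+:5][O-:7].COC(=O)[CH:2]=[C:8](C)C>>COC(=O)[C@@H:2]1[C:6](Br)=[N:5][O:7][C:8]1(C)C` puts a bromine on C6, next to N5 and its terminal O7, an ester group on C2 and two methyl groups on C8. As drawn, from left to right, this step is a 1,3-dipolar cycloaddition of a nitrile oxide to an alkene. The new bonds are C6-C2 and O7-C8, C6-N5 drops from a triple to a double bond, and C2-C8 drops to a single bond. The drawn product carries a five-membered ring of C2, C6, N5, O7 and C8, with the bromine still on C6.

The forecaster reasoned that two pi bonds would be traded for two new single bonds, and that the dipole would surrender a charge-separated pattern of high energy. It reasoned that conjugation of the ester with the double bond would be lost, and that this would trim the energy released. The two methyl groups and the ester should also stand eclipsed on adjacent ring carbons, which would trim it further. The ester on C2 should help stabilise a developing partial charge there. The dipole would have to approach over the methyl groups on C8, and that should raise the barrier against a terminal alkene.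

For the numbers that follow, energies are given in electronic energy at ωB97M-V/def2-TZVP//B3LYP-D3(BJ)/def2-SVP in the gas phase and a barrier is counted from the separated molecules, unless something else is named. The calculation finds a barrier that comes to 9.4 kcal/mol in electronic energy above the separated molecules at ωB97M-V/def2-TZVP//B3LYP-D3(BJ)/def2-SVP in the gas phase for this addition. The blind forecast of 13.5 kcal/mol for the barrier in electronic energy above the separated molecules at ωB97M-V/def2-TZVP//B3LYP-D3(BJ)/def2-SVP in the gas phase came out 4.1 kcal/mol too high.

Moved to the other starting point, the count gives a barrier that comes to 14.8 kcal/mol in electronic energy above the complex of the two partners at ωB97M-V/def2-TZVP//B3LYP-D3(BJ)/def2-SVP in the gas phase. For the distance between the two zeros, counted from the complex of the two partners the barrier in electronic energy at B3LYP-D3(BJ)/def2-SVP in the gas phase is 7.6 kcal/mol higher than counted from the separated molecules. One caution: in a basis of this size each partner borrows the other's basis functions once the two are close, which lowers the complex and the transition state by a few kcal/mol against the separated molecules (basis-set superposition).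

The second variable is the level of theory, with every geometry kept. Side by side, the barrier in electronic energy above the separated molecules in the gas phase, always with the saddle point and the minima on both sides as optimised at B3LYP-D3(BJ)/def2-SVP, comes to 4.6 kcal/mol at B3LYP-D3(BJ)/def2-SVP, 7.2 kcal/mol at B3LYP-D3(BJ)/def2-TZVP, 8.4 kcal/mol at M06-2X/6-31G(d), 8.0 kcal/mol at PBE0-D3(BJ)/def2-TZVP and 9.4 kcal/mol at ωB97M-V/def2-TZVP. Set against the geometry's own level, with B3LYP-D3(BJ)/def2-SVP as the reference, B3LYP-D3(BJ)/def2-TZVP//B3LYP-D3(BJ)/def2-SVP gives a barrier, counted from the separated molecules, that is 2.6 kcal/mol higher, in electronic energy in the gas phase. Next in that comparison, with B3LYP-D3(BJ)/def2-SVP as the reference, M06-2X/6-31G(d)//B3LYP-D3(BJ)/def2-SVP gives a barrier, counted from the separated molecules, that is 3.8 kcal/mol higher, in electronic energy in the gas phase. Last in that comparison, with B3LYP-D3(BJ)/def2-SVP as the reference, PBE0-D3(BJ)/def2-TZVP//B3LYP-D3(BJ)/def2-SVP gives a barrier, counted from the separated molecules, that is 3.4 kcal/mol higher, in electronic energy in the gas phase.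

The path closes with a reaction energy that comes to -50.6 kcal/mol in electronic energy between the minima at the two ends of the path at ωB97M-V/def2-TZVP//B3LYP-D3(BJ)/def2-SVP in the gas phase. Its optimising level gives a reaction energy that comes to -39.9 kcal/mol in electronic energy between the minima at the two ends of the path at B3LYP-D3(BJ)/def2-SVP in the gas phase. The step delivers a reaction energy that comes to -56.5 kcal/mol in electronic energy between the separate, relaxed molecules of the two sides at ωB97M-V/def2-TZVP//B3LYP-D3(BJ)/def2-SVP in the gas phase. The blind forecast of -43.0 kcal/mol for the reaction energy in electronic energy between the separate, relaxed molecules of the two sides at ωB97M-V/def2-TZVP//B3LYP-D3(BJ)/def2-SVP in the gas phase came out 13.5 kcal/mol too high.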